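`C[C@H:2]1[CH:7]=[C:6](C2CCC2)[CH2:9][S:1]1(=O)=O>>C/[CH:2]=[CH:7]/[C:6](C1CCC1)=[CH2:9].O=[S:1]=O`

`C[C@H:2]1[CH:7]=[C:6](C(F)F)[CH2:9][S:1]1(=O)=O>>C/[CH:2]=[CH:7]/[C:6](C(F)F)=[CH2:9].O=[S:1]=O`

The pair shown is made of two reactions of a single class: from left to right as drawn, a cheletropic loss of sulfur dioxide from a 3-sulfolene to a diene each time.

The cyclobutyl member and the difluoromethyl member start from the same skeleton: a five-membered ring of S1, C2, C7, C6 and C9, with two oxygens on S1, a methyl group on C2 and a double bond between C7 and C6. That ring compound is the whole left-hand side. The right-hand side of each member holds two molecules: sulfur dioxide, which carries S1 and its two oxygens, and an open-chain diene with C2, C7, C6 and C9 in a row. In both members, C2-S1 breaks and C9-S1 breaks. C2-C7 rises to a double bond, C6-C9 rises to a double bond, and C7-C6 drops to a single bond. One group differs between the two members, and it sits on C6 on both sides. In the cyclobutyl member it is a four-membered carbon ring joined to C6 through one of its carbons; in the difluoromethyl member it is a single carbon bearing two fluorines and a hydrogen. The group stands on an atom whose bonds change: C6 is the shared atom of C7-C6 and C6-C9. On the left-hand side, S1 lies beyond C9, the ring neighbour of C6.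

Which member has the lower, that is the more negative, reaction energy is said only for differences above 1.0 kcal/mol; what is compared throughout is the electronic reaction energy at B3LYP-D3(BJ)/def2-SVP; either member's reaction energy is a difference between the separate, relaxed molecules of the two sides: right-hand side less left-hand side; structures are not part of the comparison: reactants and products are the gas-phase ones in both media.

The cyclobutyl member has a reaction energy of 10.0 kcal/mol in the gas phase, the difluoromethyl member one of 7.9 kcal/mol; the difference comes to 2.1 kcal/mol, and the lower value belongs to the difluoromethyl member.

Taken in a conductor-like polarizable continuum model of acetonitrile, the reaction energy is 13.3 kcal/mol in the cyclobutyl member's case and 10.8 kcal/mol in the difluoromethyl member's: a difference of 2.5 kcal/mol, and the difluoromethyl member lies lower.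

The difference, the difluoromethyl member's reaction energy less the cyclobutyl member's, is itself a reaction energy: that of a formal exchange, the difluoromethyl member's reaction run forwards and the cyclobutyl member's run backwards.

The step from the gas phase to the conductor-like model of acetonitrile changes the reaction energy of the cyclobutyl member by +3.3 kcal/mol and that of the difluoromethyl member by +2.9 kcal/mol; the difference was -2.1 kcal/mol and becomes -2.5 kcal/mol: a change of 0.4 kcal/mol.

For 365 pairs from 285 reactions of the class, a reaction energy shifts by 3.2 kcal/mol in the median, a difference by 0.5 kcal/mol (sizes only); eight in ten differences change by 0.9 kcal/mol at most; a lower member is named in the gas phase in 269 pairs; in the conductor-like model of acetonitrile that member stays lower in 258, gives way in none, and the call is too close in 11; this pair was itself counted.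

For one more pair from the class, no correction is applied: the difference in the gas phase is taken over in the conductor-like model of acetonitrile, and eight times out of ten that misses by 0.9 kcal/mol or less; of the 269 ranked pairs the ranking survives in 258; the 0.5 kcal/mol of a difference compares with 3.2 kcal/mol for a reaction energy on its own: at least double; the accuracy of the continuum model is not what these counts test.

Held against that rule, this pair's difference changes by 0.4 kcal/mol, within the rule's 0.9 kcal/mol; in the gas phase as in the conductor-like model of acetonitrile, the lower reaction energy belongs to the difluoromethyl member.

How often such an estimate holds was counted on some computed cases of the class; for further cases it may hold less often.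

The gas-phase reaction energies are better taken from ωB97M-V/def2-TZVP, which on the same geometries gives +18.8 kcal/mol for the cyclobutyl member and +16.7 kcal/mol for the difluoromethyl member.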